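How high is the barrier of this step, and which of its numbers should I quote?

Begin with the drawing, and with what sits on the reacting atoms: `C=C/[CH:2]=[N+:9](/C)[O-:3].CCCC[C:8]#[CH:5]>>C=C[C@@H:2]1[N:9](C)[O:3][CH:5]=[C:8]1CCCC`. C2 carries a vinyl group and a double bond to N9. N9 carries a methyl group and O3, with a formal plus charge on N9 and a formal minus charge on O3. The other molecule has a triple bond between C8 and C5, with a butyl chain on C8 and a hydrogen on C5. The step drawn here, read from left to right, is a 1,3-dipolar cycloaddition of a nitrone to an alkyne. C2-C8 forms, O3-C5 forms, C2-N9 drops to a single bond, and C5-C8 drops to a double bond. The product holds a five-membered ring.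

Now consider what a forecaster would expect from these structures. The forecaster reasoned that the vinyl group would spread the charge of the dipole and lower its reactivity a little. It reasoned that the butyl chain would raise the alkyne orbitals slightly. The forecaster concluded that this pairing was essentially unactivated. It thought that a stiff triple bond would react somewhat less readily than a double bond. On the energy of the whole step, the forecaster reasoned that two new sigma bonds would replace two pi bonds, and that the reaction should release energy. It expected the weak nitrogen-oxygen bond and the lost conjugation of the vinyl group to temper that release.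

To put numbers on the step, the level is ωB97M-V/def2-TZVP//B3LYP-D3(BJ)/def2-SVP in the gas phase, the energies are given in electronic energy and a barrier is counted from the separated molecules, unless something else is named. The calculation gives a barrier that comes to 15.9 kcal/mol above the separated molecules, in electronic energy at ωB97M-V/def2-TZVP//B3LYP-D3(BJ)/def2-SVP in the gas phase. The blind forecast of 18.0 kcal/mol for the barrier in electronic energy above the separated molecules at ωB97M-V/def2-TZVP//B3LYP-D3(BJ)/def2-SVP in the gas phase came out 2.1 kcal/mol too high.

That figure is the bare electronic energy, and the same saddle point carries other barriers. Zero-point energy comes in next, with a barrier that comes to 16.9 kcal/mol above the separated molecules, in electronic energy with zero-point energy at ωB97M-V/def2-TZVP//B3LYP-D3(BJ)/def2-SVP in the gas phase. Enthalpy comes with a barrier that comes to 16.4 kcal/mol above the separated molecules, in enthalpy at ωB97M-V/def2-TZVP//B3LYP-D3(BJ)/def2-SVP in the gas phase.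

The free energy of activation is the difference in free energy between the saddle point and the starting molecules, the quantity that fixes a rate constant. Free energy brings a barrier that comes to 29.7 kcal/mol above the separated molecules, in free energy (harmonic, 1 atm) at ωB97M-V/def2-TZVP//B3LYP-D3(BJ)/def2-SVP in the gas phase. The treatment of the low modes brings a barrier that comes to 30.5 kcal/mol above the separated molecules, in free energy (low modes after Grimme, 1 atm) at ωB97M-V/def2-TZVP//B3LYP-D3(BJ)/def2-SVP in the gas phase. A change of standard state gives a barrier that comes to 27.8 kcal/mol above the separated molecules, in free energy (harmonic, 1 M) at ωB97M-V/def2-TZVP//B3LYP-D3(BJ)/def2-SVP in the gas phase. With both changes in place, the saddle point stands at a barrier that comes to 28.6 kcal/mol above the separated molecules, in free energy (low modes after Grimme, 1 M) at ωB97M-V/def2-TZVP//B3LYP-D3(BJ)/def2-SVP in the gas phase.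

Next, keep the structures and change the method. One set of structures, the saddle point and the minima on both sides as optimised at B3LYP-D3(BJ)/def2-SVP, gives a barrier in electronic energy above the separated molecules in the gas phase of 11.9 kcal/mol at B3LYP-D3(BJ)/def2-SVP, 16.9 kcal/mol at B3LYP-D3(BJ)/def2-TZVP, 14.0 kcal/mol at ωB97X-D/def2-SVP and 15.9 kcal/mol at ωB97M-V/def2-TZVP. Take the basis set: set against B3LYP-D3(BJ)/def2-SVP, B3LYP-D3(BJ)/def2-TZVP//B3LYP-D3(BJ)/def2-SVP raises the barrier, counted from the separated molecules, by 5.0 kcal/mol; both barriers are in electronic energy in the gas phase. Take the functional: set against B3LYP-D3(BJ)/def2-SVP, ωB97X-D/def2-SVP//B3LYP-D3(BJ)/def2-SVP raises the barrier, counted from the separated molecules, by 2.1 kcal/mol; both barriers are in electronic energy in the gas phase.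

Where does the step lead? It ends in a -38.4 kcal/mol reaction energy between the minima at the two ends of the path, in electronic energy at ωB97M-V/def2-TZVP//B3LYP-D3(BJ)/def2-SVP in the gas phase. The same minima show a -34.8 kcal/mol reaction energy between the minima at the two ends of the path, in electronic energy at B3LYP-D3(BJ)/def2-SVP in the gas phase. The separate molecules have a -43.6 kcal/mol reaction energy between the separate, relaxed molecules of the two sides, in electronic energy at ωB97M-V/def2-TZVP//B3LYP-D3(BJ)/def2-SVP in the gas phase. The blind forecast of -40.0 kcal/mol for the reaction energy in electronic energy between the separate, relaxed molecules of the two sides at ωB97M-V/def2-TZVP//B3LYP-D3(BJ)/def2-SVP in the gas phase came out 3.6 kcal/mol too high.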